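`C/[N+:6]([CH2-:1])=[CH:3]\[C:4](C)=O.COC(=O)O[CH:8]=[CH2:9]`

The forecaster thought of the acetyl group on C3 the moment these two structures went up on the board. Here they are, left to right: `C/[N+:6]([CH2-:1])=[CH:3]\[C:4](C)=O.COC(=O)O[CH:8]=[CH2:9]>>COC(=O)O[C@H:8]1[CH2:1][N:6](C)[C@H:3]([C:4](C)=O)[CH2:9]1`. As drawn, from left to right, this step is a 1,3-dipolar cycloaddition of an azomethine ylide to an alkene. Partner A is `[CH2-:1]/[N+:6](C)=[CH:3]/[C:4](C)=O`, which bears C1, C3, C4 and N6, and partner B is `[CH2:9]=[CH:8]OC(=O)OC`, which bears C8 and C9. Read the labels and you see two new bonds, C3-C9 and C1-C8. The drawn product has a five-membered ring with one nitrogen.

What did the forecaster make of the groups? It reasoned that the acetyl group would pull density out of the ylide and make C3 the more electrophilic end, a ranking that is probably mistaken, since the acetyl group stabilizes negative charge on C3 and leaves the iminium-like C1 more electrophilic. It reasoned that the carbonate oxygen on C8 would push density into the alkene and make C9 the nucleophilic end. The forecaster concluded that C3-C9 would be the shorter bond at the transition state and that C1-C8 would be the longer one.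

How high should the barrier be? The forecaster reasoned that a reactive ylide and an accessible alkene should help the reaction along. It reasoned that a mismatch between a stabilized ylide and a mildly electron-rich alkene would limit how easy the climb could be. And the look of the transition state? The forecaster argued that two sigma bonds gained for two pi bonds should make the step strongly exothermic, and it expected an early transition state.

Now to the calculation, and to energies. Here the level is PBE0-D3(BJ)/def2-TZVP//B3LYP-D3(BJ)/def2-SVP in the gas phase, energies are told in electronic energy and a barrier is measured from the separated molecules, save where something else is named. Across the whole step the calculation has a -58.9 kcal/mol reaction energy at PBE0-D3(BJ)/def2-TZVP//B3LYP-D3(BJ)/def2-SVP in the gas phase, in electronic energy, between the separate, relaxed molecules of the two sides. A look at the climb gives a barrier of 6.3 kcal/mol at PBE0-D3(BJ)/def2-TZVP//B3LYP-D3(BJ)/def2-SVP in the gas phase, in electronic energy, above the complex of the two partners. And from the separated molecules? On the geometries optimised at B3LYP-D3(BJ)/def2-SVP, the saddle point's and those of the minima on both sides, the barrier in electronic energy above the separated molecules in the gas phase comes to 4.0 kcal/mol at M06-2X/def2-TZVP, 5.2 kcal/mol at ωB97X-D/def2-TZVP and 1.7 kcal/mol at PBE0-D3(BJ)/def2-TZVP. The blind forecast of 11.0 kcal/mol for the barrier in electronic energy above the separated molecules at PBE0-D3(BJ)/def2-TZVP//B3LYP-D3(BJ)/def2-SVP in the gas phase came out 9.3 kcal/mol too high.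

What does it cost to bend each partner into shape? The electronic distortion energy of partner B at B3LYP-D3(BJ)/def2-SVP in the gas phase, 7.4 kcal/mol, is smaller than that of partner A, 10.0 kcal/mol. Against that cost, the saddle point holds an electronic interaction energy of -17.1 kcal/mol between the two distorted partners at the transition state at B3LYP-D3(BJ)/def2-SVP in the gas phase.

What happens along the path? Along the path the bonds change in one stage. How long are the forming bonds at the saddle point? The optimised structure has C3-C9 measuring 2.41 Å at the transition state. The forecast of 2.15 Å for C3-C9 came out 0.26 Å too short. Turn to the other forming bond, and you find C1-C8 measuring 2.26 Å. The forecast of 2.35 Å for C1-C8 came out 0.09 Å too long, which counts as a hit. The guess that C3-C9 would be the shorter of the two forming bonds did not hold. The finished ring has C3-C9 measuring 1.54 Å at the product end of the path and C1-C8 measuring 1.56 Å.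

Next you need a second yardstick. Bond orders are Wiberg bond orders in the IAO basis and charges are IAO charges, at B3LYP-D3(BJ)/def2-SVP. What has happened to the charge on each molecule? Partner A has given up 0.10 e of charge at the transition state, and partner B has taken up 0.10 e of charge at the transition state. Elsewhere in the two partners the structure has a C9-C8 bond order of 1.56 at the transition state, a C3-C4 bond order of 1.15 and a C1-N6 bond order of 1.36. And the forming bonds? You read a C3-C9 bond order of 0.28 and a C1-C8 bond order of 0.33. C3-C9 has made 28% of its change in bond order, and C1-C8 has made 34% of its change in bond order. The two forming bonds have made 31% of their change in bond order on average. The same structure has a synchronicity of 0.90 at the transition state. So where on the path does the saddle point stand? The blind forecast that the transition state would be early holds: this is an early transition state.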